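Hydrogens on the boron and on the nitrogen of one molecule, a methyl group on the nitrogen and a cyclobutyl group on the carbon of the other: that is what sits at the reacting atoms in `[BH3-:4][NH3+:9].C/[N:6]=[CH:8]/C1CCC1>>[BH2:4][NH2:9].C[NH:6][CH2:8]C1CCC1`. As drawn, from left to right, this step is a transfer of two hydrogens from an amine borane to an imine.

The amine borane is as small as its class gets: B4 joined to N9 by a single bond, with three hydrogens on each of the two atoms. As drawn, it has a formal negative charge on B4 and a formal positive charge on N9, and the molecule as a whole is neutral. Of its six hydrogens, two take part: H4 on B4 and H9 on N9. The imine has its double bond between C8 and N6, and neither atom carries a formal charge. N6 bears the methyl group and no hydrogen. C8 bears one hydrogen and the cyclobutyl group, a ring of four carbons attached through one of them. That ring is drawn unchanged on both sides of the arrow.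

Two bonds break, H9-N9 and B4-H4, and two bonds form, H9-N6 and H4-C8. The hydrogen from the nitrogen of the amine borane thus ends up on the nitrogen of the imine, and the hydrogen from boron ends up on carbon. In the same step C8-N6 drops to a single bond. New in the products: N6 is now an amine nitrogen bearing the former H9, and C8 bears the former H4 beside its original hydrogen and the cyclobutyl group. B4 and N9 remain joined, with two hydrogens each and no formal charges as drawn.

Both barriers count from the separated molecules, at B3LYP-D3(BJ)/def2-SVP in the gas phase, with geometries and harmonic frequencies of that level; in this class two molecules meet at the saddle point. Zero-point energy is what a molecule's vibrations keep at absolute zero; a barrier takes in its change from starting point to saddle point. The barrier goes from 4.6 kcal/mol in electronic energy to 2.9 kcal/mol with zero-point energy: by -1.7 kcal/mol. Four in five of 49 counted reactions of the class show a correction from -1.9 kcal/mol to -0.8 kcal/mol, median -1.3 kcal/mol. Among these reactions a correction of -1.3 kcal/mol brought the electronic barrier to the one with zero-point energy, within a margin of 0.6 kcal/mol, in at least four cases in five. Here: 4.6 kcal/mol less 1.3 kcal/mol leaves 3.3 kcal/mol, against 2.9 kcal/mol computed: 0.4 kcal/mol apart, inside the margin.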